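The forecaster could see the drawn structures and the bonds that change, and it saw no number of the calculation. The reaction as drawn is `COc1ccc([C:8]2=[CH:2][C@H:7]([SiH3:6])[CH:4]=[CH:1]2)cc1>>COc1ccc([C:8]2=[CH:1][C@@H:4]([SiH3:6])[CH:7]=[CH:2]2)cc1`. Both sides hold a five-membered carbon ring with a methoxyphenyl group on C8. In the reactant the silyl group stands on C7, and the ring double bonds are C8-C2 and C4-C1. In the product the silyl group stands on C4, and the ring double bonds are C1-C8 and C7-C2. C7 and C4 are neighbours in the ring. Si6-C4 forms and Si6-C7 breaks in the same step. C7-C2 and C1-C8 each rise to a double bond, while C4-C1 and C8-C2 each drop to a single bond. The step drawn here, read from left to right, is a [1,5]-sigmatropic shift of a silyl group around a cyclopentadiene ring.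

From these structures one would expect the height of the barrier to turn on the migrating atom. The forecaster pictured silicon as large and electropositive. It reasoned that the bond from silicon to carbon would be long and fairly weak. It argued that low-lying empty orbitals would let silicon bridge two ring carbons comfortably. The forecaster expected the shift to be much easier for silyl than for hydrogen or alkyl groups. A bare silyl group would also lack the alkyl substituents that might stabilise a bridging silicon a little. The forecaster concluded that the barrier should lie slightly above the lowest values that such a migration could reach.

The methoxyphenyl group on C8 was thought to be remote from the atoms that react. The forecaster reasoned that the silyl-bearing carbon lay two bonds from C8 on either side, so the two sides should be isomers of nearly equal energy. A step so close to balance should have a central transition state with silicon bonded equally to C7 and C4. The forecaster assumed that each partial bond would be stretched beyond an ordinary silicon-carbon single bond, and that the forming bond to C4 and the breaking bond to C7 would be of equal length.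

The calculation now takes up these points in turn. What follows is free energy (low modes after Grimme, 1 atm) at ωB97M-V/def2-TZVP on geometries from B3LYP-D3(BJ)/def2-SVP in the gas phase wherever nothing else is named, with each barrier counted from the reactant at its lowest located minimum. The located saddle point has a single imaginary frequency of 375i cm-1, and the path has a single stage. For the balance of the step, the calculation gives a 0.0 kcal/mol reaction energy in free energy (low modes after Grimme, 1 atm) between the separate, relaxed molecules of the two sides at ωB97M-V/def2-TZVP//B3LYP-D3(BJ)/def2-SVP in the gas phase. Continuum media enter the question at this point. Going from the gas phase to the SMD (solvation model based on density) continuum model of acetonitrile at B3LYP-D3(BJ)/def2-SVP, in electronic energy, moves the barrier, counted from the reactant at its lowest located minimum, by 0.3 kcal/mol, which counts as about the same. Likewise, going from the gas phase to the SMD (solvation model based on density) continuum model of toluene at B3LYP-D3(BJ)/def2-SVP, in electronic energy, moves the barrier, counted from the reactant at its lowest located minimum, by 0.0 kcal/mol, which counts as about the same. Next come the methods side by side. On the geometries optimised at B3LYP-D3(BJ)/def2-SVP, the saddle point's and those of the minima on both sides, the barrier in free energy (low modes after Grimme, 1 atm) above the reactant at its lowest located minimum in the gas phase comes to 14.9 kcal/mol at B3LYP-D3(BJ)/def2-SVP, 12.4 kcal/mol at PBE0-D3(BJ)/def2-SVP, 15.1 kcal/mol at ωB97X-D/6-311+G(d,p), 14.2 kcal/mol at ωB97X-D/def2-TZVP and 13.4 kcal/mol at ωB97M-V/def2-TZVP. The blind forecast of 15.0 kcal/mol for the barrier in free energy (low modes after Grimme, 1 atm) above the reactant at its lowest located minimum at ωB97M-V/def2-TZVP//B3LYP-D3(BJ)/def2-SVP in the gas phase came out 1.6 kcal/mol too high, which counts as a hit.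

The geometry of the shift is the next question. For the breaking bond the calculation has Si6-C7 at 1.92 Å at the reactant end of the path and Si6-C7 at 2.16 Å at the transition state. The forecast of 2.28 Å for Si6-C7 came out 0.12 Å too long, which counts as a hit. For the forming bond the optimised structures carry Si6-C4 at 2.16 Å and Si6-C4 at 1.92 Å at the product end of the path. The blind forecast of 2.28 Å for Si6-C4 at the transition state came out 0.12 Å too long, which counts as a hit.

The electrons are described next. Bond orders are Wiberg bond orders in the IAO basis and charges are IAO charges, at B3LYP-D3(BJ)/def2-SVP. The two bonds to silicon carry a bond order of 0.43 for Si6-C4 at the transition state and a bond order of 0.43 for Si6-C7. Inside the ring stand a bond order of 1.35 for C7-C2 and a bond order of 1.35 for C4-C1. Around C8 stand a bond order of 1.39 for C1-C8 and a bond order of 1.39 for C8-C2. Silicon carries a charge of 0.65 e on Si6 at the reactant end of the path and a charge of 0.68 e on Si6 at the transition state. The carbon that starts with the silyl group has a charge of -0.35 e on C7 at the reactant end of the path and a charge of -0.24 e on C7 at the transition state. The carbon that receives it has a charge of -0.16 e on C4 at the reactant end of the path and a charge of -0.24 e on C4 at the transition state.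

How far the shift has come at its saddle point is the remaining question. Si6-C4 stands at 50% of its change in bond order, and Si6-C7 stands at 50% of its change in bond order. On average the two forming and breaking bonds stand at 50% of their change in bond order. In the imaginary mode, Si6-C4 makes up 50% of the stretching of the two forming and breaking bonds in the imaginary mode, and Si6-C7 makes up 50% of the stretching of the two forming and breaking bonds in the imaginary mode. On the position of the saddle point along the path, the blind forecast that the transition state would be central holds: the saddle point is central.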